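What do the structures show before any energy enters? `O=[C:1]1[CH2:5][CH2:7][N:4]1c1ccc(C(F)(F)F)cc1` has a four-membered ring made of C1, C5, C7 and N4. C1 carries the carbonyl oxygen and is bonded to C5 and N4. N4 carries the aryl ring, and that ring bears a trifluoromethyl group para to N4. C5 and C7 are methylene carbons with nothing on them but hydrogen. As drawn, from left to right, this step is a [2+2] cycloreversion of a beta-lactam to an alkene and an isocyanate. The products as drawn are `O=[C:1]=[N:4]c1ccc(C(F)(F)F)cc1` and `[CH2:5]=[CH2:7]`. Reading across the arrow, C5-C1 breaks and C7-N4 breaks, the two ring bonds that lie across from each other. N4-C1 rises to a double bond and C5-C7 rises to a double bond, so the oxygen, C1 and N4 stay joined while the two methylene carbons leave as one molecule.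

A sceptic wants a measure before talking of how far any of this has gone: by bond order is meant the Wiberg bond order in the IAO basis, by charge the IAO charge. The drawing alone cannot say which of the two ring bonds gives way at what moment, or what that costs. What should be expected from the structures?

The forecaster reasoned that the trifluoromethyl group on the aryl ring would help N4 accommodate electron density. It argued that stretching C7-N4 would push density onto N4, where the ring could take it up. The forecaster thought that stretching C5-C1 would instead leave a carbanion-like methylene with nothing to stabilize it. It expected C7-N4 to change before C5-C1. The forecaster pictured a single stage with one transition state and no intermediate. It reasoned that a markedly uphill step should have a transition state close to the products, and it judged that transition state late. The forecaster argued that paying for two strong bonds at once would make the barrier high, and it thought the aryl group on nitrogen would ease it somewhat.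

Which numbers settle these claims? A height for the barrier, a place for the transition state, a sequence for the two ring bonds, and a count of the stages on the way. Each energy needs a stated zero. Barriers are counted from the minimum at the reactant end of the path; unless something else is named they are given in electronic energy, in the gas phase, at B3LYP-D3(BJ)/def2-SVP.

Which atoms deserve the eye on the climb? C5-C1 and C7-N4 are the two ring bonds to measure, each by its length and its bond order. 24% into the stretch of the path in which the bonds change, the electronic energy at B3LYP-D3(BJ)/def2-SVP in the gas phase stands at 37.5 kcal/mol above the minimum at the reactant end of the path; C5-C1 is 1.55 Å long (bond order 0.90), C7-N4 is 1.94 Å long (0.76).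

The next thing to ask is how high the top of the climb stands. The calculation arrives at a barrier of 58.2 kcal/mol in electronic energy above the minimum at the reactant end of the path at B3LYP-D3(BJ)/def2-SVP in the gas phase. Beside it stands a barrier of 60.4 kcal/mol in electronic energy above the minimum at the reactant end of the path at ωB97M-V/def2-TZVP//B3LYP-D3(BJ)/def2-SVP in the gas phase. The blind forecast of 50.0 kcal/mol for the barrier in electronic energy above the minimum at the reactant end of the path at B3LYP-D3(BJ)/def2-SVP in the gas phase came out 8.2 kcal/mol too low.

And where along the stretch does that top lie? The transition state comes at 67% of the stretch of the path in which the bonds change. The blind forecast that the transition state would be late holds: judged by how far the bond changes have come, the transition state is late.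

Do the two ring bonds move as a pair, or one after the other? A fair test compares the same mark on each bond. C7-N4 is half changed at 50% of the stretch of the path in which the bonds change, and C5-C1 is half changed at 66% of that stretch. On the sequence, the blind forecast that C7-N4 would change before C5-C1 along the path holds: along the path C5-C1 lags behind C7-N4.

Does an intermediate interrupt the way? The forecast that the path would run in one stage holds: the path has a single stage.

What remains is the state of the two ring bonds at the far edge of the stretch in which they change, and a sceptic asks whether that edge is the goal of the reaction. At that edge, 100% into the stretch of the path in which the bonds change, the electronic energy at B3LYP-D3(BJ)/def2-SVP in the gas phase stands at 44.5 kcal/mol above the minimum at the reactant end of the path; C5-C1 is 2.32 Å long (bond order 0.08), C7-N4 is 2.45 Å long (0.02). At 100% of that stretch the path is not yet at its end: the energy there lies 27.1 kcal/mol above the minimum at the product end of the path. The calculation sets the step at a reaction energy of 17.4 kcal/mol in electronic energy between the minima at the two ends of the path at B3LYP-D3(BJ)/def2-SVP in the gas phase.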